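`CC(=O)[C:2]#[N+:1][O-:6].CCO[C:7]#[CH:4]`

Two bonds have to be made: C2-C7 forms between the nitrile oxide carbon and the ethoxy-bearing alkyne carbon, and O6-C4 forms between the terminal oxygen and the alkyne carbon that carries hydrogen. The whole step is `CC(=O)[C:2]#[N+:1][O-:6].CCO[C:7]#[CH:4]>>CCO[c:7]1[c:2](C(C)=O)[n:1][o:6][cH:4]1`. In `CC(=O)[C:2]#[N+:1][O-:6]` the atoms C2, N1 and O6 stand in a row, with an acetyl group on C2, a formal positive charge on N1 and a formal negative charge on O6. In `CCO[C:7]#[CH:4]` the triple bond joins C7, which holds the ethoxy group, to C4. No bond is drawn as broken. The product `CCO[c:7]1[c:2](C(C)=O)[n:1][o:6][cH:4]1` is a ring of five members in which the acetyl group and the ethoxy group stand on neighbouring carbons. At the saddle point the reacting atoms C2, N1, O6, C4 and C7 form a ring of five atoms.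

The saddle point and the minima on both sides were optimised at B3LYP-D3(BJ)/def2-SVP in the gas phase; every other level named below is a single point on those structures. How high is the barrier at the level of the geometries? What does each other level give for the same structures? By how much does each differ from the geometry's own level?

To fix the convention, energies are given in electronic energy at B3LYP-D3(BJ)/def2-SVP in the gas phase, unless something else is named, and a barrier is counted from the separated molecules. For the approach of the two molecules the calculation finds a barrier of 10.5 kcal/mol in electronic energy above the separated molecules at B3LYP-D3(BJ)/def2-SVP in the gas phase. The levels are taken by name. The single point of one hybrid with a small basis set yields a barrier of 11.0 kcal/mol in electronic energy above the separated molecules at PBE0-D3(BJ)/def2-SVP//B3LYP-D3(BJ)/def2-SVP in the gas phase. With the triple-zeta basis set the result is a barrier of 13.9 kcal/mol in electronic energy above the separated molecules at PBE0-D3(BJ)/def2-TZVP//B3LYP-D3(BJ)/def2-SVP in the gas phase. Next stands a barrier of 16.9 kcal/mol in electronic energy above the separated molecules at M06-2X/6-311+G(d,p)//B3LYP-D3(BJ)/def2-SVP in the gas phase. The two range-separated levels complete the series: one has a barrier of 18.1 kcal/mol in electronic energy above the separated molecules at ωB97X-D/def2-TZVP//B3LYP-D3(BJ)/def2-SVP in the gas phase, and the other has a barrier of 15.6 kcal/mol in electronic energy above the separated molecules at ωB97M-V/def2-TZVP//B3LYP-D3(BJ)/def2-SVP in the gas phase.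

The reaction energies belong to the same structures. The geometry's own level has a reaction energy of -85.2 kcal/mol in electronic energy between the separate, relaxed molecules of the two sides at B3LYP-D3(BJ)/def2-SVP in the gas phase. Two single points follow, with a reaction energy of -92.7 kcal/mol in electronic energy between the separate, relaxed molecules of the two sides at PBE0-D3(BJ)/def2-SVP//B3LYP-D3(BJ)/def2-SVP in the gas phase and a reaction energy of -88.6 kcal/mol in electronic energy between the separate, relaxed molecules of the two sides at PBE0-D3(BJ)/def2-TZVP//B3LYP-D3(BJ)/def2-SVP in the gas phase. Then comes a reaction energy of -85.5 kcal/mol in electronic energy between the separate, relaxed molecules of the two sides at M06-2X/6-311+G(d,p)//B3LYP-D3(BJ)/def2-SVP in the gas phase. The remaining two levels have a reaction energy of -85.3 kcal/mol in electronic energy between the separate, relaxed molecules of the two sides at ωB97X-D/def2-TZVP//B3LYP-D3(BJ)/def2-SVP in the gas phase and a reaction energy of -88.9 kcal/mol in electronic energy between the separate, relaxed molecules of the two sides at ωB97M-V/def2-TZVP//B3LYP-D3(BJ)/def2-SVP in the gas phase.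

Now the shifts of the barrier, in the same order. Set against B3LYP-D3(BJ)/def2-SVP, PBE0-D3(BJ)/def2-SVP//B3LYP-D3(BJ)/def2-SVP moves the barrier, counted from the separated molecules, by 0.5 kcal/mol, which counts as about the same, both in electronic energy in the gas phase. Set against B3LYP-D3(BJ)/def2-SVP, PBE0-D3(BJ)/def2-TZVP//B3LYP-D3(BJ)/def2-SVP raises the barrier, counted from the separated molecules, by 3.4 kcal/mol, both in electronic energy in the gas phase. Set against B3LYP-D3(BJ)/def2-SVP, M06-2X/6-311+G(d,p)//B3LYP-D3(BJ)/def2-SVP raises the barrier, counted from the separated molecules, by 6.4 kcal/mol, both in electronic energy in the gas phase. Set against B3LYP-D3(BJ)/def2-SVP, ωB97X-D/def2-TZVP//B3LYP-D3(BJ)/def2-SVP raises the barrier, counted from the separated molecules, by 7.6 kcal/mol, both in electronic energy in the gas phase. Set against B3LYP-D3(BJ)/def2-SVP, ωB97M-V/def2-TZVP//B3LYP-D3(BJ)/def2-SVP raises the barrier, counted from the separated molecules, by 5.2 kcal/mol, both in electronic energy in the gas phase.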